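The forecaster thought first of a dipole adding across an alkyne. The step drawn here, read from left to right, is a 1,3-dipolar cycloaddition of a nitrile oxide to an alkyne. Partner A is `CC[C:1]#[N+:8][O-:6]`, which bears C1, O6 and N8, and partner B is `COC(=O)[C:5]#[C:3]C(F)(F)F`, which bears C3 and C5. C1 bears the ethyl group and is bonded to N8, and N8 is bonded to O6, so partner A has a carbon end and an oxygen end. The two alkyne carbons of partner B are bonded to each other; C5 bears the ester group and C3 bears the trifluoromethyl group. In the drawn product, C1-C5 and O6-C3 are the two new bonds, and C1, N8, O6, C3 and C5 make up a ring of five atoms. The ethyl group stays on C1, the ester group on C5 and the trifluoromethyl group on C3.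

The forecaster reasoned that the ester and trifluoromethyl groups would both withdraw electron density from the alkyne and would lower its acceptor orbital. It argued that this should make C1 eager to attack. The forecaster mistook the oxygen end for the less nucleophilic terminus, though in a nitrile oxide it is the more nucleophilic one, and so judged that O6-C3 should stay the longer of the two forming distances. The forecaster inferred that the transition state should be early because the partners would be charge-separated (a mistake, as only the nitrile oxide is) and the alkyne very electron-poor; both forming bonds should still be long there, and the ring should be far from closed. The forecaster reasoned that a reactive dipole and a doubly activated alkyne should hold the barrier down, but it thought that the cost of bending two linear units would keep the barrier from vanishing. The forecaster concluded on one figure for the barrier and one for each forming distance.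

The calculation now takes over, and its energies need a common footing. Barriers are counted from the complex of the two partners; unless something else is named they are given in enthalpy, in the gas phase, at M06-2X/def2-TZVP//B3LYP-D3(BJ)/def2-SVP. The frontier orbitals of the two molecules come next. Partner A has the HOMO of partner A at -6.8 eV at B3LYP-D3(BJ)/def2-SVP and the LUMO of partner A at 0.6 eV at B3LYP-D3(BJ)/def2-SVP. Partner B has the HOMO of partner B at -8.4 eV at B3LYP-D3(BJ)/def2-SVP and the LUMO of partner B at -2.1 eV at B3LYP-D3(BJ)/def2-SVP. The gap from the HOMO of partner A to the LUMO of partner B at B3LYP-D3(BJ)/def2-SVP, 4.7 eV, is smaller than the gap from the HOMO of partner B to the LUMO of partner A at B3LYP-D3(BJ)/def2-SVP, 8.9 eV.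

The height of the climb is the next question. A first figure from the calculation is a 4.4 kcal/mol barrier in electronic energy above the separated molecules at B3LYP-D3(BJ)/def2-SVP in the gas phase. The figure for the step from the complex is a 15.5 kcal/mol barrier in enthalpy above the complex of the two partners at M06-2X/def2-TZVP//B3LYP-D3(BJ)/def2-SVP in the gas phase. The blind forecast of 12.0 kcal/mol for the barrier in enthalpy above the complex of the two partners at M06-2X/def2-TZVP//B3LYP-D3(BJ)/def2-SVP in the gas phase lies 3.5 kcal/mol under the calculated value. The path runs in one stage, and its two ends are separated by a -78.8 kcal/mol reaction energy in enthalpy between the minima at the two ends of the path at M06-2X/def2-TZVP//B3LYP-D3(BJ)/def2-SVP in the gas phase.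

The cost of reaching the saddle point can be split by partner. The electronic distortion energy of partner B at B3LYP-D3(BJ)/def2-SVP in the gas phase, 8.6 kcal/mol, is smaller than that of partner A, 14.5 kcal/mol. Set against this stands an electronic interaction energy of -18.6 kcal/mol between the two distorted partners at the transition state at B3LYP-D3(BJ)/def2-SVP in the gas phase.

The geometry of the saddle point is the next thing to look at. The optimised structure has C1-C5 measuring 2.31 Å at the transition state. The forecast of 2.20 Å for C1-C5 is 0.11 Å shorter than the calculated value and counts as a hit. The second forming bond appears as O6-C3 measuring 2.17 Å. The forecast of 2.42 Å for O6-C3 is 0.25 Å longer than the calculated value. The guess that O6-C3 would stay the longer of the two forming distances does not hold. For comparison, the path ends with C1-C5 measuring 1.44 Å at the product end of the path and O6-C3 measuring 1.33 Å.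

Lengths alone leave the electronic side of the bonds open. To follow the bonds in numbers, by bond order is meant the Wiberg bond order in the IAO basis, by charge the IAO charge, at B3LYP-D3(BJ)/def2-SVP. The bond order of C1-C5 at the transition state, 0.22, and that of O6-C3, 0.24, are about the same. Inside the two partners, the saddle point has N8-O6 with a bond order of 1.40 at the transition state, C1-N8 with a bond order of 2.18 and C5-C3 with a bond order of 2.49. C1-C5 has covered 19% of the way to its product bond order, and O6-C3 has covered 20% of the way to its product bond order. At the transition state, O6-C3 and C1-C5 are about equally far along. The two forming bonds have made 19% of their change in bond order on average at the transition state. The blind forecast that the transition state would be early holds: this is an early transition state.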